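Let us put on the board what the forecaster could see, and what was hidden. Visible were the two drawn structures, the reactant `C[C:4](=[C:2]=O)[C@@:1](C)(N)[NH:5]C` and the product `C/[C:4]([C:2](=O)[NH:5]C)=[C:1](/C)N`, the list of bonds that change, and the method. Hidden was every number of the calculation.

We read the drawing ourselves. In the reactant N5, the nitrogen of the methylamino group, is bonded to C1, and C1 also carries a methyl group, an amino group and C4. C4 carries a methyl group and is double-bonded to C2, which is double-bonded to oxygen. In the product N5 is bonded to C2. So N5-C1 breaks and N5-C2 forms. C4-C1 rises to a double bond, and C2-C4 drops to a single bond. The four atoms N5, C1, C4 and C2 make up the ring of the transition state.

Now the forecast. The forecaster reasoned that turning the cumulated unit into an amide beside a conjugated enamine should release a good deal of energy. It thought that the amino group remaining on C1 would spread out the positive character that should build up there as N5 departs. The forecaster judged that C2 should accept the incoming nitrogen lone pair readily. Against this, the forecaster argued that a four-membered arrangement would be costly and that a carbon-nitrogen single bond at a fully substituted carbon would have to be given up. From that balance it expected a barrier that would be neither trivial nor prohibitive. The forecaster reasoned that breaking and making would be coupled, so that the migrating nitrogen should sit roughly between C1 and C2. It therefore expected two partial bonds of like length, with the breaking one expected to be slightly the longer. The forecaster concluded that the transition state would be central.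

We turn to the geometry of the saddle point. The calculation gives 1.97 Å for N5-C1 and 1.54 Å for N5-C2 at the transition state. Before we look at how the electrons are shared, a word on definitions: the bond orders are of Wiberg's kind, in the IAO basis and the charges are IAO charges, at B3LYP-D3(BJ)/def2-SVP on the data set's geometries. At the migrating nitrogen the calculation gives an N5-C1 bond order of 0.45 at the transition state and an N5-C2 bond order of 0.80. In the carbon backbone it gives a C4-C1 bond order of 1.05 and a C2-C4 bond order of 1.42. On the share of change of each bond to nitrogen: N5-C1 has made 54% of its change in bond order, and N5-C2 has made 66% of its change in bond order. On the two as a pair: the two forming and breaking bonds have made 60% of their change in bond order on average. The charges the calculation gives are 0.28 e on C1, 0.34 e on C2 and -0.30 e on N5.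

Now we need energies, and a convention for them: unless something else is named, an energy here is an electronic energy at B3LYP-D3/TZVP in the gas phase, and a barrier is counted from the reactant as the data set optimised it on its own. The RGD1 data set gives the energies, at B3LYP-D3/TZVP; ours, on the set's geometries, are the bond orders and charges, at B3LYP-D3(BJ)/def2-SVP; the set assigned the saddle point to this reaction with a trained classifier, and it reports no path followed from it at a DFT level. The data set lists this step in the opposite direction: the side told here as the reactant is the one that it lists as the product, and the barrier told here is counted from the data set's own energies of the saddle point and of that side. For the climb the calculation gives a barrier in electronic energy at B3LYP-D3/TZVP in the gas phase (above the reactant as the data set optimised it on its own) that comes to 14.1 kcal/mol. Between the two sides it gives a reaction energy of -29.3 kcal/mol in electronic energy at B3LYP-D3/TZVP in the gas phase (between the molecules of the two sides, each as the data set optimised it on its own). For the way back it gives a 43.4 kcal/mol reverse barrier in electronic energy at B3LYP-D3/TZVP in the gas phase (above the product as the data set optimised it on its own).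

We go through the items one at a time. On the breaking bond: the blind forecast of 1.98 Å for N5-C1 at the transition state was 0.01 Å too long, which counts as a hit. On the forming bond: the forecast of 1.92 Å for N5-C2 was 0.38 Å too long. On the position of the saddle point: the blind forecast that the transition state would be central does not hold: the transition state is late. On the barrier: the blind forecast of 29.0 kcal/mol for the barrier in electronic energy at B3LYP-D3/TZVP in the gas phase (above the reactant as the data set optimised it on its own) was 14.9 kcal/mol too high.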